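`CS[C:8]1=[CH:1][C@@H:11]2[O:4][C:10](=O)[C@@:9]1(F)[CH:6]=[CH:5]2`

The bonds to look at are C9-C10 and C11-O4, in the reaction `CS[C:8]1=[CH:1][C@@H:11]2[O:4][C:10](=O)[C@@:9]1(F)[CH:6]=[CH:5]2>>O=[C:10]=[O:4].CS[c:8]1[c:9](F)[cH:6][cH:5][cH:11][cH:1]1`. As drawn, from left to right, this step is a retro-Diels-Alder loss of carbon dioxide from the bicyclic adduct of a 2-pyrone and an alkyne. Both of these bonds break, and no new bond joins two atoms that stand apart in the reactant. The reactant `CS[C:8]1=[CH:1][C@H:11]2[CH:5]=[CH:6][C@:9]1(F)[C:10](=O)[O:4]2` is a bicycle with C9 and C11 as bridgeheads, linked by three bridges of two atoms each: C8 and C1, C6 and C5, and the lactone unit of C10 and O4. C9 carries fluorine, C11 carries hydrogen, C8 carries the methylthio group, and C10 carries the carbonyl oxygen. One product, `O=[C:10]=[O:4]`, is carbon dioxide, made of C10, O4 and the carbonyl oxygen; O4-C10 rises to a double bond. The other product, `CS[c:8]1[cH:1][cH:11][cH:5][cH:6][c:9]1F`, is a benzene ring of the six carbons C9, C8, C1, C11, C5 and C6, with fluorine on C9 and the methylthio group on the neighbouring C8. C9-C6, C9-C8, C5-C11 and C11-C1, drawn single in the reactant, gain double-bond character in that ring. C6-C5 and C8-C1, drawn double in the reactant, become ring bonds of the benzene. By reaction energy is meant the difference between the separate, relaxed molecules of the two sides; the comparison is of electronic energies in the gas phase; the two levels differ in how the energy is computed, not in the structures: the geometries are those of B3LYP-D3(BJ)/def2-SVP. For this step the calculation gives a reaction energy of -48.8 kcal/mol at B3LYP-D3(BJ)/def2-SVP and of -44.9 kcal/mol at ωB97M-V/def2-TZVP; that is a shift of +3.9 kcal/mol. Among the 367 steps counted for this class, the shift has a median of +3.6 kcal/mol, eight of ten from +3.0 kcal/mol to +4.4 kcal/mol; among those counted, this step lies inside that span. Given a further step of the class, its reaction energy at B3LYP-D3(BJ)/def2-SVP plus 3.6 kcal/mol stands for the one at ωB97M-V/def2-TZVP, with a margin of 0.8 kcal/mol, that span's farthest reach from its median; the margin is on the shift between the two levels alone, not on how accurate either level is. Worked on this step, -48.8 kcal/mol plus 3.6 kcal/mol makes -45.2 kcal/mol; at ωB97M-V/def2-TZVP the calculation gives -44.9 kcal/mol, 0.3 kcal/mol away, inside the margin.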